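Question: how far does the computed barrier of the cycloaddition `CC[C:2](C)=[N+:3]=[N-:7].FC(F)(F)[C:1]#[CH:9]>>CC[C@:2]1(C)[N:3]=[N:7][C:1](C(F)(F)F)=[CH:9]1` depend on the level of theory at which it is evaluated?

The ring of atoms in which the bonds change is made of C2, N3 and N7 of the diazo compound `CC[C:2](C)=[N+:3]=[N-:7]` and of C1 and C9 of the alkyne `[CH:9]#[C:1]C(F)(F)F`; at the saddle point these reacting atoms form a ring of five. C2 bears an ethyl and a methyl group and is joined to N3, which carries the formal positive charge, while the terminal N7 carries the negative one. In the alkyne, C1 holds the trifluoromethyl group and C9 holds the hydrogen. Two bonds form: C2-C9 is a new bond and N7-C1 is a new bond. Within the diazo unit, C2-N3 drops to a single bond, and in the alkyne, C1-C9 drops from a triple to a double bond. The product `CC[C@@:2]1(C)[CH:9]=[C:1](C(F)(F)F)[N:7]=[N:3]1` keeps the trifluoromethyl group on C1, next to N7, and has C2 as a stereocentre with four different neighbours.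

The saddle point and the minima on both sides were optimised at B3LYP-D3(BJ)/def2-SVP in the gas phase, and each other level enters as a single point on those geometries. What is open is this: how high is the barrier at each level, and by how much does each number differ from that of the geometry's own level? How do the reaction energies come out?

As to conventions, unless something else is named, an energy here is an electronic energy at B3LYP-D3(BJ)/def2-SVP in the gas phase, and a barrier is counted from the separated molecules. The geometry's own level yields a barrier of 3.2 kcal/mol in electronic energy above the separated molecules at B3LYP-D3(BJ)/def2-SVP in the gas phase. With the other basis set under the same name, the calculation finds a barrier of 2.3 kcal/mol in electronic energy above the separated molecules at B3LYP-D3(BJ)/6-31G(d)//B3LYP-D3(BJ)/def2-SVP in the gas phase. Next in the series comes a barrier of 7.0 kcal/mol in electronic energy above the separated molecules at M06-2X/def2-TZVP//B3LYP-D3(BJ)/def2-SVP in the gas phase. The fourth entry is a barrier of 4.2 kcal/mol in electronic energy above the separated molecules at PBE0-D3(BJ)/def2-TZVP//B3LYP-D3(BJ)/def2-SVP in the gas phase. The series of barriers closes with a barrier of 5.8 kcal/mol in electronic energy above the separated molecules at ωB97M-V/def2-TZVP//B3LYP-D3(BJ)/def2-SVP in the gas phase.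

Now the reaction energies, in the same order of levels. The step has a -61.5 kcal/mol reaction energy in electronic energy between the separate, relaxed molecules of the two sides at B3LYP-D3(BJ)/def2-SVP in the gas phase. The single point on the same geometries gives a -64.6 kcal/mol reaction energy in electronic energy between the separate, relaxed molecules of the two sides at B3LYP-D3(BJ)/6-31G(d)//B3LYP-D3(BJ)/def2-SVP in the gas phase. Then follow a -60.4 kcal/mol reaction energy in electronic energy between the separate, relaxed molecules of the two sides at M06-2X/def2-TZVP//B3LYP-D3(BJ)/def2-SVP in the gas phase and a -66.6 kcal/mol reaction energy in electronic energy between the separate, relaxed molecules of the two sides at PBE0-D3(BJ)/def2-TZVP//B3LYP-D3(BJ)/def2-SVP in the gas phase. The remaining value is a -65.2 kcal/mol reaction energy in electronic energy between the separate, relaxed molecules of the two sides at ωB97M-V/def2-TZVP//B3LYP-D3(BJ)/def2-SVP in the gas phase.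

What remains are the shifts of the barrier. Set against B3LYP-D3(BJ)/def2-SVP, B3LYP-D3(BJ)/6-31G(d)//B3LYP-D3(BJ)/def2-SVP moves the barrier, counted from the separated molecules, by 0.9 kcal/mol, which counts as about the same, both in electronic energy in the gas phase. Set against B3LYP-D3(BJ)/def2-SVP, M06-2X/def2-TZVP//B3LYP-D3(BJ)/def2-SVP raises the barrier, counted from the separated molecules, by 3.8 kcal/mol, both in electronic energy in the gas phase. Set against B3LYP-D3(BJ)/def2-SVP, ωB97M-V/def2-TZVP//B3LYP-D3(BJ)/def2-SVP raises the barrier, counted from the separated molecules, by 2.6 kcal/mol, both in electronic energy in the gas phase.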